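`CC(C)(C)[S:5][O:2][CH2:9][C:6]#[C:4]C#N`

C4-S5 has to be made and C9-O2 has to be broken in `CC(C)(C)[S:5][O:2][CH2:9][C:6]#[C:4]C#N>>CC(C)(C)[S@@:5](=[O:2])[C:4](C#N)=[C:6]=[CH2:9]`. As drawn, from left to right, this step is a [2,3]-sigmatropic rearrangement of a propargylic sulfenate to an allenyl sulfoxide. The reactant is an open chain. S5 bears a tert-butyl group and is joined by a single bond to O2. O2 is joined in turn to C9, a methylene carbon, and C9 is joined by a single bond to C6. C6 and C4 share a triple bond, and C4 carries a cyano group. Three atoms, O2, C9 and C6, lie between S5 and C4 in the chain. At the saddle point the reacting atoms form a ring of five atoms. In the product S5 has three partners and is drawn with a defined configuration. O2-S5 rises to a double bond, and O2 is a terminal oxygen on the sulfur. C4 now bears the sulfur and the cyano group, and C4-C6, a triple bond in the reactant, is a double bond. C6-C9 rises to a double bond, and C9 is the methylene end of an allene with C6 as its middle carbon. Electronic energies in the gas phase, barriers from the reactant at its lowest located minimum; both levels on geometries from B3LYP-D3(BJ)/def2-SVP. The barrier of this step: 23.0 kcal/mol at B3LYP/def2-SVP; 19.3 kcal/mol at B3LYP-D3(BJ)/def2-SVP; the move, -3.7 kcal/mol. The median move among 138 steps of its class computed alike is -2.6 kcal/mol; eight of ten of those steps lie between -3.9 kcal/mol and -0.5 kcal/mol: this step lies inside that span. The B3LYP-D3(BJ)/def2-SVP barrier of a next step computed alike is estimated from its B3LYP/def2-SVP barrier by adding the class's median, and 2.1 kcal/mol is the allowance: for eight of ten or more of the counted steps the allowance was enough. With nothing added this step's barriers at B3LYP/def2-SVP and at B3LYP-D3(BJ)/def2-SVP lie 3.7 kcal/mol apart; after the median is added the sum, 20.4 kcal/mol, stands 1.1 kcal/mol away, within the allowance. This step belongs to the 138 steps counted.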